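Every bond in the starting drawing is still there in the final drawing, and each atom carries the same groups on both sides of the step. We put two structures on the board: molecule A, `[c:6]1(ccc[cH:7][c:1]1-[c:5]1[c:4](ccc([C@@H](c2cncn2C)OCc2cc(ccc2)Br)[cH:8]1)C#N)[CH3:3]`, and molecule B, `C[S@@+]([O-])c1ccc(-c2[nH][c:13](-[c:9]3ccc(F)cc3)[c:11](-[c:15]3[cH:10]cnc[c:12]3[CH3:16])[cH:18]2)cc1`. In each the step is a biaryl-type turn through the plane. Both drawings join two rings by a single bond, and in both a six-membered ring carrying a methyl group sits at that bond. They part company in the ring types: molecule A joins a benzene ring to a second benzene ring, while molecule B joins a pyridine ring to a five-membered pyrrole ring. Behind both energies and geometries stands a neural network potential named OrbMol v2. We start with the pair of benzene rings and list what surrounds the axis. Around C1-C5 of molecule A, C6 bears a methyl group, C7 bears a hydrogen, C4 bears a cyano group and C8 bears a hydrogen. Which pairs meet as the rings go through the plane? In the flat form of molecule A C6 lines up with C8, and C7 with C4. Counting starts at the starting form, in gas-phase electronic energy. We read a 12.6 kcal/mol barrier for molecule A. One starting conformer of each molecule was followed. The twist of one ring against the other of molecule A is about 55° at the start, 4° at the saddle point and about 75° at the end. Where C6 of molecule A passes C8, H3···H8 closes to 1.89 Å at the saddle point. The second minimum of molecule A sits 1.5 kcal/mol above the first.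

Now we move to the pyridine ring on its pyrrole ring and make the same list. Around C15-C11 of molecule B, C13 bears an aryl ring, C18 bears a hydrogen, C12 bears a methyl group and C10 bears a hydrogen. At the saddle point C12 of molecule B faces C18 and C10 faces C13. On the board next goes a climb of 6.2 kcal/mol to the saddle point for molecule B. The angle between the two ring planes of molecule B goes from about 50° at the start to 1° at the saddle and to about 55° at the end. The torsion C12-C15-C11-C13 of molecule B is -179° at the transition state. At the saddle point, where C12 of molecule B meets C18, H16···H18 is down to 2.09 Å. Where C10 of molecule B passes C13, the nearest approach is H10···C9 at 2.30 Å. A turn about C13-C9 of molecule B comes with the motion. C15-C11 of molecule B keeps the value 1.48 Å from start to end. The angle C12-C15-C11 of molecule B reads 124° at the transition state, against 122° at the start and 122° at the end. The end of molecule B lies at 0.3 kcal/mol against the start, which counts as level. The potential stands in for ωB97M-V/def2-TZVPD. Now we set the two climbs side by side. The barrier of molecule A is 6.4 kcal/mol higher than that of molecule B. Away from the axis, molecule A carries an imidazole ring and a bromobenzyl ether, and molecule B carries a methyl sulfoxide group. These are different molecules, so a gap in barrier need not come from the axis alone. One last note goes in the corner of the board. A single transition state was found for each molecule, and others may exist.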